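What has to change in `N/[C:5](=[N:4]\[CH3:2])[CH:6]=[O:7]` to give `N[C:5]1=[N+:4]([CH2-:2])[C@@H:6]1[OH:7]`? O7-H2 forms and N4-C6 forms, while C2-H2 breaks. H2 starts on the methyl carbon C2, which hangs on the imine nitrogen N4. It ends on O7, the oxygen of the aldehyde group. N4 is already joined to C5, and C5 to C6, so the new N4-C6 bond closes a three-membered ring in the product. C6-O7 drops to a single bond. As drawn, the product carries a positive formal charge on N4 and a negative one on C2, where the starting molecule carries none.

How do the reacting atoms sit at the saddle point? Five of the six named atoms form a ring there, and a bond that changes only in its computed order lies outside it. The saddle point and the minima on both sides of it were optimised at B3LYP-D3(BJ)/def2-SVP; every other level enters as a single point on those structures.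

Two things are open. How high is the climb to the saddle point? And how does that number depend on the level that is named beside it?

Before any energy, the convention needs stating: unless something else is named, an energy here is an electronic energy at B3LYP-D3(BJ)/def2-SVP in the gas phase, and a barrier is counted from the minimum at the reactant end of the path. For the climb, the optimisation level yields an 85.5 kcal/mol barrier in electronic energy above the minimum at the reactant end of the path at B3LYP-D3(BJ)/def2-SVP in the gas phase. Where does the path end? The far side lies at a reaction energy of 73.6 kcal/mol in electronic energy between the minima at the two ends of the path at B3LYP-D3(BJ)/def2-SVP in the gas phase.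

What part of this belongs to the dispersion term? Leaving the term out leaves an 85.8 kcal/mol barrier in electronic energy above the minimum at the reactant end of the path at B3LYP/def2-SVP//B3LYP-D3(BJ)/def2-SVP in the gas phase. For the comparison, at B3LYP-D3(BJ)/def2-SVP, in electronic energy, the D3(BJ) dispersion term moves the barrier, counted from the minimum at the reactant end of the path, by 0.3 kcal/mol, which counts as about the same. The corresponding end of the path comes out as a reaction energy of 73.5 kcal/mol in electronic energy between the minima at the two ends of the path at B3LYP/def2-SVP//B3LYP-D3(BJ)/def2-SVP in the gas phase.

Next comes the level that differs in both its name and its basis set. What does it make of the same structures? The calculation finds an 85.7 kcal/mol barrier in electronic energy above the minimum at the reactant end of the path at M06-2X/def2-TZVP//B3LYP-D3(BJ)/def2-SVP in the gas phase. For the product side it returns a reaction energy of 72.6 kcal/mol in electronic energy between the minima at the two ends of the path at M06-2X/def2-TZVP//B3LYP-D3(BJ)/def2-SVP in the gas phase. What remains to be known is the distance from the starting number: going from B3LYP-D3(BJ)/def2-SVP to M06-2X/def2-TZVP//B3LYP-D3(BJ)/def2-SVP, in electronic energy in the gas phase, moves the barrier, counted from the minimum at the reactant end of the path, by 0.2 kcal/mol, which counts as about the same.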